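`CS(=O)(=O)/[CH:8]=[CH:4]/[CH:3]=[CH2:6].C[C:9]#[C:7]C#N>>CS(=O)(=O)[C@H:8]1[CH:4]=[CH:3][CH2:6][C:7](C#N)=[C:9]1C`

`C/[CH:8]=[CH:4]/[CH:3]=[CH2:6].C[C:9]#[C:7]C#N>>C[C@@H:8]1[CH:4]=[CH:3][CH2:6][C:7](C#N)=[C:9]1C`

Read from left to right, both reactions drawn here are of one class: each is a Diels-Alder reaction with an alkyne as the dienophile.

The single change between the two structures is the group on C8: the methylsulfonyl member has a methylsulfonyl group there, bonded through its sulfur, and the methyl member has a methyl group. Each diene is a chain of four carbons, C6, C3, C4 and C8, with double bonds at C6-C3 and C4-C8 and a bare methylene end at C6. The partner in both members is one alkyne, with a triple bond at C7-C9; C7 carries a cyano group and C9 a methyl group. Both members make the same two new bonds: C6-C7 forms at one end of the diene and C8-C9 forms at the other. No bond breaks. In the old framework, C6-C3 and C4-C8 each drop to a single bond, C3-C4 rises to a double bond, and C7-C9 drops from a triple to a double bond. The changed group sits directly on a reacting atom: C8 is one end of the new bond C8-C9. Each product is a six-membered carbon ring, running C8, C4, C3, C6, C7, C9, with double bonds at C3-C4 and C7-C9. C6 is now a ring methylene, and C8 holds one hydrogen and the varied group.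

At 1.0 kcal/mol or less a gap counts as too close to call; one set of geometries, from the gas phase, serves both media; either member's barrier starts from the separated molecules; electronic energy and the level B3LYP-D3(BJ)/def2-SVP apply to every barrier here.

In the gas phase one finds a barrier of 14.5 kcal/mol for the methylsulfonyl member and of 18.7 kcal/mol for the methyl member; the methylsulfonyl member's is the lower by 4.2 kcal/mol.

In a conductor-like polarizable continuum model of acetonitrile, the methylsulfonyl member has a barrier of 16.7 kcal/mol and the methyl member one of 18.4 kcal/mol: the two lie 1.7 kcal/mol apart, and the methylsulfonyl member has the lower barrier.

Set against the gas phase, the conductor-like model of acetonitrile moves the methylsulfonyl member's barrier by +2.2 kcal/mol and the methyl member's by -0.3 kcal/mol: the gap (the methyl member's barrier less the methylsulfonyl member's) goes from +4.2 kcal/mol to +1.7 kcal/mol and so moves by 2.5 kcal/mol.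

For the 195 pairs counted in this class, which 214 reactions make up, 0.7 kcal/mol is the median size of a barrier's move and 0.5 kcal/mol that of a gap's; eight of ten gaps move by 0.9 kcal/mol or less; 122 of the pairs have a gap that is called in the gas phase: in the conductor-like model of acetonitrile the order is kept in 108 of these, turned round in none and too close to call in 14; this pair is one of those counted.

If a further pair of this class is in question, carry the gap over from the gas phase to the conductor-like model of acetonitrile unchanged and allow 0.9 kcal/mol, which covers eight cases of ten; a barrier by itself moves by 0.7 kcal/mol in the median, more than a gap (0.5 kcal/mol) but less than twice as far; the 0.9 kcal/mol comes from the spread of the gaps' moves and says nothing of the error of the continuum model.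

This pair's own move of the gap, 2.5 kcal/mol, lies beyond the 0.9 kcal/mol that covers eight cases of ten; and the order stands: the lower barrier is the methylsulfonyl member's in the gas phase and in the conductor-like model of acetonitrile.

How often such an estimate holds was counted on some computed cases of the class; for further cases it may hold less often.

On the same geometries the more reliable ωB97M-V/def2-TZVP gives gas-phase barriers of 22.4 kcal/mol for the methylsulfonyl member and 23.6 kcal/mol for the methyl member. In acetonitrile, by the same solvent shifts as above, they become 24.6 kcal/mol for the methylsulfonyl member and 23.3 kcal/mol for the methyl member, so there the methyl member has the lower barrier, the reverse of the order found above.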